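The forecaster saw the drawn structures and the bonds that change, and no number of the calculation. The reaction as drawn is `C[S@@:2](=[O:3])[C@:5]1(c2c(F)c(F)c(F)c(F)c2F)CC[CH2:8]1>>C[S:2][OH:3].Fc1c(F)c(F)c([C:5]2=[CH:8]CC2)c(F)c1F`. The step drawn here, read from left to right, is a sulfoxide syn elimination.

C5 carries S2 and the pentafluorophenyl ring and belongs to a four-membered carbon ring. C8 is its neighbour in that ring and carries H8. S2 bears a methyl group and O3. On the right of the arrow, the former H8 sits on O3, and the sulfur fragment has left the ring. H8-O3 forms, while H8-C8 and C5-S2 break, S2-O3 drops to a single bond, and C8-C5 rises to a double bond inside the four-membered ring.

The forecaster reasoned that O3 would act as an internal base toward H8. It expected the strongly electron-withdrawing pentafluorophenyl group on C5 to weaken the bond to sulfur and to lower the barrier. Conjugation with the developing double bond should help in the same direction. The forecaster thought that a carbon-sulfur bond at a quaternary center should be weak. Against this, the forecaster argued that the small ring should make the new double bond costly. It reasoned that the ring should also limit how well C8, H8, O3 and S2 could align. The forecaster concluded that the lowering effects should prevail. The forecaster pictured the carbon-sulfur bond as long and soft, and it expected that bond to be stretched beyond its equilibrium value. H8 was expected to be in transit between C8 and O3. The forecaster concluded that the transition state would lie central along the path.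

The saddle point has a single imaginary frequency of 910i cm-1. H8-O3 makes up 55% of the stretching of the three forming and breaking bonds in the imaginary mode, and H8-C8 makes up 44% of the stretching of the three forming and breaking bonds in the imaginary mode. C5-S2 makes up 1% of the stretching of the three forming and breaking bonds in the imaginary mode.

The bond that H8 leaves comes next: the optimised structures have H8-C8 at 1.10 Å at the reactant end of the path and H8-C8 at 1.29 Å at the transition state. The forecast of 1.35 Å for H8-C8 came out 0.06 Å too long, which counts as a hit. On the receiving side stands H8-O3 at 1.31 Å, against H8-O3 at 0.97 Å at the product end of the path. The carbon-sulfur bond shows C5-S2 at 1.90 Å at the reactant end of the path and C5-S2 at 2.61 Å at the transition state. For this distance, the forecast of 2.30 Å for C5-S2 came out 0.31 Å too short.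

Lengths give one view of the saddle point, and electron counts give another; the charges are IAO charges and the bond orders are of Wiberg's kind, in the IAO basis, at B3LYP-D3(BJ)/def2-SVP. The transition state carries an H8-O3 bond order of 0.38 at the transition state, an H8-C8 bond order of 0.51 and a C5-S2 bond order of 0.28. The bond between the two ring carbons has a C8-C5 bond order of 1.29. Sulfur carries a charge of 1.03 e on S2 at the reactant end of the path and a charge of 0.59 e on S2 at the transition state. On oxygen stand a charge of -0.87 e on O3 at the reactant end of the path and a charge of -0.68 e on O3 at the transition state. The migrating atom has a charge of 0.13 e on H8 at the reactant end of the path and a charge of 0.23 e on H8 at the transition state.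

How far has each bond come? H8-O3 stands at 46% of its change in bond order, H8-C8 stands at 48% of its change in bond order, and C5-S2 stands at 64% of its change in bond order. H8-C8 and H8-O3 are about equally far along at the transition state. The three forming and breaking bonds have made 52% of their change in bond order on average at the transition state. The three changes run with a synchronicity of 0.89 at the transition state. Along the path the bonds change in one stage. As to the position of the saddle point, the blind forecast that the transition state would be central holds: the transition state is central.

What remains is the energy. Energies are given in electronic energy at ωB97M-V/def2-TZVP//B3LYP-D3(BJ)/def2-SVP in the gas phase and a barrier is counted from the reactant at its lowest located minimum, unless something else is named. The step as a whole has a reaction energy of 19.9 kcal/mol at ωB97M-V/def2-TZVP//B3LYP-D3(BJ)/def2-SVP in the gas phase, in electronic energy, between the separate, relaxed molecules of the two sides. The climb to the transition state comes out as a 38.0 kcal/mol barrier at ωB97M-V/def2-TZVP//B3LYP-D3(BJ)/def2-SVP in the gas phase, in electronic energy, above the reactant at its lowest located minimum. The blind forecast of 26.0 kcal/mol for the barrier in electronic energy above the reactant at its lowest located minimum at ωB97M-V/def2-TZVP//B3LYP-D3(BJ)/def2-SVP in the gas phase came out 12.0 kcal/mol too low.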